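`CC[CH:4]=[C:5]=O.CCC(C)=[C:2]=[O:3]`

I start with the groups. On the left molecule, C4 carries an ethyl group and one hydrogen. C4 is double-bonded to C5, and C5 carries an oxygen of its own. On the right molecule, C2 is double-bonded to O3. The other neighbour of C2 is a carbon with an ethyl group and a methyl group, and that carbon bears no hydrogen. So C5 and C2 are both middle atoms of their cumulenes.

I write the step down: `CC[CH:4]=[C:5]=O.CCC(C)=[C:2]=[O:3]>>CC/C(C)=[C:2]1\[C@@H:4](CC)[C:5](=O)[O:3]1`

The step drawn here, read from left to right, is a [2+2] cycloaddition of two ketenes to a 4-alkylidene beta-lactone (the diketene type).

Now I read the product. The ring in the product has four atoms. Going round it, C2 is bonded to C4, C4 to C5, C5 to O3, and O3 back to C2. So each molecule gives two neighbouring atoms to the ring: C4 and C5 from one, C2 and O3 from the other. C5 keeps its unlabelled oxygen as a carbonyl. C4 keeps its ethyl group and its hydrogen. C2 keeps its double bond to the carbon with the ethyl and methyl groups, now outside the ring.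

I commit to the inventory. Two bonds form, C4-C2 and C5-O3. C4-C5 drops to a single bond. C2-O3 drops to a single bond.

What should happen along the way? The forecaster reasoned that the terminal carbon of a ketene would carry the nucleophilic character. It reasoned that the central carbon would be strongly electrophilic. The forecaster expected C4 to attack C2 on that account. It thought the alkyl group on C4 should help that attack. It reasoned that negative charge would then build up on O3. The ring should then close when O3 reaches C5. The forecaster expected C4-C2 to do the work and to change before C5-O3. The forecaster pictured one transition state with a zwitterion-like region past it. Two stages would then run inside one barrier. The forecaster judged that one bond well on its way beside one scarcely begun would make the transition state central.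

And the height? The forecaster argued that both partners would start out as stabilized cumulenes. It argued that a charge-separated transition state would lack support. It reasoned that the substitution at C2 would cost energy as well. The forecaster concluded that the barrier would carry all of these costs.

Now the calculation. I need a scale for the energies: unless something else is named, an energy here is an electronic energy at B3LYP-D3(BJ)/def2-SVP in the gas phase, and a barrier is counted from the complex of the two partners. I need a measure for the bonds too: bond orders are Wiberg bond orders in the IAO basis.

Where does the transition state lie? The transition state comes at 50% of the stretch of the path in which the bonds change. The blind forecast that the transition state would be central holds: judged by how far the bond changes have come, the transition state is central.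

I stop at that saddle point and look at the two forming bonds. 50% into the stretch of the path in which the bonds change, the electronic energy at B3LYP-D3(BJ)/def2-SVP in the gas phase stands at 22.1 kcal/mol above the complex of the two partners; C4-C2 is 1.61 Å long (bond order 0.77), C5-O3 is 2.43 Å long (0.15).

How high is this top? The climb comes to a barrier in electronic energy above the complex of the two partners at B3LYP-D3(BJ)/def2-SVP in the gas phase that comes to 22.1 kcal/mol. Right beside it stands a barrier in electronic energy above the complex of the two partners at ωB97M-V/def2-TZVP//B3LYP-D3(BJ)/def2-SVP in the gas phase that comes to 22.7 kcal/mol. Regarding the height, the blind forecast of 25.0 kcal/mol for the barrier in electronic energy above the complex of the two partners at B3LYP-D3(BJ)/def2-SVP in the gas phase came out 2.9 kcal/mol too high.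

Next I follow each forming bond on its own along the stretch. C4-C2 reaches half of its change at 29% of the stretch of the path in which the bonds change, and C5-O3 reaches half of its change at 73% of that stretch. At the saddle point itself I compare the two once more: at the transition state, C5-O3 is less advanced than C4-C2.

Which bond moves ahead? The blind forecast that C4-C2 would change before C5-O3 along the path holds: along the path C4-C2 changes before C5-O3.

How many stages does the path have? The forecast that the path would run in two stages does not hold: along the path the bonds change in one stage.

Now I look at the same two bonds once more, toward the close of the stretch. 98% into the stretch of the path in which the bonds change, the electronic energy at B3LYP-D3(BJ)/def2-SVP in the gas phase stands at 7.1 kcal/mol below the complex of the two partners; C4-C2 is 1.51 Å long (bond order 0.96), C5-O3 is 1.42 Å long (0.93).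

At 98% of that stretch the path is not yet at its end: the energy there lies 21.9 kcal/mol above the minimum at the product end of the path. The whole step comes to a reaction energy in electronic energy between the minima at the two ends of the path at B3LYP-D3(BJ)/def2-SVP in the gas phase that comes to -29.0 kcal/mol.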